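I start with what is drawn. The diene is `[CH2:9]=[CH:5][C:8](=[CH2:4])Br`. Bromine sits on C8, an inner carbon, next to the methylene end C4. The other methylene end is C9, joined to C5. The partner is `O=C1[CH:1]=[CH:3]C(=O)C(Cl)=C1`, a six-membered ring with two carbonyl groups. C1 and C3 each carry a hydrogen and each stand beside a carbonyl carbon. The chlorine is on the other double bond of that ring, away from the reacting atoms.

Now the bonds. C9-C1 forms. C4-C3 forms. C5-C8 rises to a double bond. C9-C5 drops to a single bond, C8-C4 drops to a single bond, and C1-C3 drops to a single bond. The reacting atoms make a ring of six at the transition state, and the shape is exo. The product is `O=C1C=C(Cl)C(=O)[C@@H]2CC(Br)=CC[C@H]12`.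

How high is the climb? The forecaster reasoned that both carbonyl groups pull electron density from the attacked double bond, and that the chlorine pulls further. It thought the bromine would change the diene only slightly. The diene should pay something to reach its cisoid shape. The forecaster judged that the exo shape would add to the barrier, and it expected a comparatively low value overall. For the reaction energy, the forecaster reasoned that two pi bonds would be traded for two sigma bonds, and that lost conjugation in the quinone would take some of the gain back. It expected a strongly negative value.

I need a convention before any energy: unless something else is named, an energy here is an electronic energy at ωB97M-V/def2-TZVP on geometries from B3LYP-D3(BJ)/def2-SVP in the gas phase, and a barrier is counted from the separated molecules. For this saddle point the calculation finds a barrier of 15.9 kcal/mol in electronic energy above the separated molecules at ωB97M-V/def2-TZVP//B3LYP-D3(BJ)/def2-SVP in the gas phase. The blind forecast of 13.0 kcal/mol for the barrier in electronic energy above the separated molecules at ωB97M-V/def2-TZVP//B3LYP-D3(BJ)/def2-SVP in the gas phase lies 2.9 kcal/mol under the calculated value. Across the whole step I get a reaction energy of -46.0 kcal/mol in electronic energy between the separate, relaxed molecules of the two sides at ωB97M-V/def2-TZVP//B3LYP-D3(BJ)/def2-SVP in the gas phase. On that second quantity, the blind forecast of -34.0 kcal/mol for the reaction energy in electronic energy between the separate, relaxed molecules of the two sides at ωB97M-V/def2-TZVP//B3LYP-D3(BJ)/def2-SVP in the gas phase lies 12.0 kcal/mol over the calculated value.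

That was one kind of energy. I move on. Zero-point energy is the vibrational energy that a molecule keeps even in its lowest state. With it included I have a barrier of 17.4 kcal/mol in electronic energy with zero-point energy above the separated molecules at ωB97M-V/def2-TZVP//B3LYP-D3(BJ)/def2-SVP in the gas phase. Next, enthalpy: going from electronic energy to enthalpy at B3LYP-D3(BJ)/def2-SVP in the gas phase moves the barrier, counted from the separated molecules, by 1.0 kcal/mol, which counts as about the same. Then free energy, where going from electronic energy to free energy (harmonic, 1 atm) at B3LYP-D3(BJ)/def2-SVP in the gas phase raises the barrier, counted from the separated molecules, by 14.8 kcal/mol. That step leaves me with a barrier of 30.7 kcal/mol in free energy (harmonic, 1 atm) above the separated molecules at ωB97M-V/def2-TZVP//B3LYP-D3(BJ)/def2-SVP in the gas phase. I change the treatment of the low modes and obtain a barrier of 31.7 kcal/mol in free energy (low modes after Grimme, 1 atm) above the separated molecules at ωB97M-V/def2-TZVP//B3LYP-D3(BJ)/def2-SVP in the gas phase. Last, I change the standard state and arrive at a barrier of 29.8 kcal/mol in free energy (low modes after Grimme, 1 M) above the separated molecules at ωB97M-V/def2-TZVP//B3LYP-D3(BJ)/def2-SVP in the gas phase.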